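Look at the groups on and next to the reacting atoms in `O=[C:9]1[CH2:7][CH:1]=[C:8](F)[C@@H:6](c2ccccc2)[O:3]1>>O=[C:9]=[O:3].F/[C:8]([CH:1]=[CH2:7])=[CH:6]/c1ccccc1`. The ring has six members: C9, C7, C1, C8, C6 and O3. C9 is a carbonyl carbon, and it is bonded to the ring oxygen O3 and to C7. C7 is a methylene carbon joined to C1, which carries one hydrogen. C1 is doubly bonded to C8, and C8 carries the fluorine. C6 stands next to C8, carries a phenyl group and one hydrogen, and closes the ring through O3.

The step drawn here, read from left to right, is a retro-hetero-Diels-Alder loss of carbon dioxide from a 3,6-dihydro-2-pyranone to a diene.

What has to change can be read off the two sides. Two ring bonds break, C7-C9 and C6-O3. C9 leaves with O3 and its carbonyl oxygen as carbon dioxide, and O3-C9 rises to a double bond. The four carbons C7, C1, C8 and C6 stay behind as the diene. C7-C1 and C8-C6 rise to double bonds, and C1-C8 drops to a single bond. Fluorine stays on C8 and the phenyl group stays on C6.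

What might one have reckoned from these structures alone? The forecaster reasoned that both ring bonds would break through a single transition state and expected a path in one stage. It reasoned that loosening C6-O3 would build positive or radical character at C6 and that the phenyl group would stabilize this well. The forecaster expected O3 to gain negative character that the adjacent carbonyl could delocalize. The fluorine on C8 was thought to add a small further stabilization at C6, which is probably mistaken, since it sits on the middle carbon of the developing allyl unit, where it mainly withdraws electrons inductively. The forecaster saw no comparable benefit in stretching C7-C9, and mistakenly thought that this would build up an enolate-like fragment, whereas parting C7 from the carbonyl leaves an allyl-like one. The forecaster concluded that C6-O3 would be the more advanced bond at the transition state and that C7-C9 would break later along the path. The forecaster pictured a central transition state with the ring partly opened and the diene partly formed. The forecaster judged that two strong sigma bonds would have to be loosened before anything was gained from carbon dioxide and the diene. On the forecaster's premises, the phenyl and fluorine substituents should lower the barrier somewhat relative to an unsubstituted ring.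

Now the path itself, from the reactant end onward. Energies are given in electronic energy at B3LYP-D3(BJ)/def2-SVP in the gas phase, unless something else is named, and a barrier is counted from the minimum at the reactant end of the path. By bond order is meant the Wiberg bond order in the IAO basis. The two ring bonds to watch are C7-C9 and C6-O3. 1% into the stretch of the path in which the bonds change, the electronic energy at B3LYP-D3(BJ)/def2-SVP in the gas phase stands at 11.1 kcal/mol above the minimum at the reactant end of the path; C7-C9 is 1.52 Å long (bond order 0.95), C6-O3 is 1.57 Å long (0.84).

Where does the transition state lie? The transition state comes at 57% of the stretch of the path in which the bonds change.

What do C7-C9 and C6-O3 look like there? 57% into the stretch of the path in which the bonds change, the electronic energy at B3LYP-D3(BJ)/def2-SVP in the gas phase stands at 40.0 kcal/mol above the minimum at the reactant end of the path; C7-C9 is 1.75 Å long (bond order 0.63), C6-O3 is 2.25 Å long (0.24). At 57% of that stretch the path is not yet at its end: the energy there lies 42.7 kcal/mol above the minimum at the product end of the path. The step has a reaction energy in electronic energy between the minima at the two ends of the path at B3LYP-D3(BJ)/def2-SVP in the gas phase that comes to -2.7 kcal/mol.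

How high is the climb? The climb to the transition state comes out as a barrier of 40.0 kcal/mol in electronic energy above the minimum at the reactant end of the path at B3LYP-D3(BJ)/def2-SVP in the gas phase. Beside it stands a barrier of 47.8 kcal/mol in electronic energy above the minimum at the reactant end of the path at ωB97M-V/def2-TZVP//B3LYP-D3(BJ)/def2-SVP in the gas phase. The blind forecast of 38.0 kcal/mol for the barrier in electronic energy above the minimum at the reactant end of the path at B3LYP-D3(BJ)/def2-SVP in the gas phase came out 2.0 kcal/mol too low, which counts as a hit.

Do the two ring bonds change together or one after the other? The calculation finds that C6-O3 is half changed at 42% of the stretch of the path in which the bonds change, and C7-C9 is half changed at 65% of that stretch. At the transition state, C7-C9 is less advanced than C6-O3. On the sequence, the blind forecast that C6-O3 would change before C7-C9 along the path holds: along the path C6-O3 changes before C7-C9.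

As for the place of the saddle point, the forecast that the transition state would be central holds: judged by how far the bond changes have come, the transition state is central.

The forecast that the path would run in one stage holds: the path runs in one stage.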